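Here is the reaction, so look straight at the bonds that have to be made and broken: `C[Si](C)(C)O[C:5]1=[CH:1][C:8](=O)[C@H:4]1Cl>>C[Si](C)(C)O/[C:5]([CH:1]=[C:8]=O)=[CH:4]/Cl`. What has to go? C8-C4 breaks, and that is the one bond lost outright. What has to be made? No new pair of atoms gets joined, so you are looking at changes of order: C8-C1 rises to a double bond, C5-C4 rises to a double bond, and C1-C5 drops to a single bond.

Now read the reactant with me. It is a cyclobutenone, a four-membered ring with a silyl ether oxygen on one alkene carbon and a chlorine on the saturated carbon. Walk round it: C5 bears that oxygen and is double-bonded to C1; C1 carries one hydrogen and is joined to the carbonyl carbon C8; C8 is joined to C4; and C4, with the chlorine and one hydrogen, is joined to C5.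

What does the other side look like? The product has no ring. C8 sits in a ketene unit, with double bonds to its oxygen and to C1. C1 is joined by a single bond to C5, and C5 carries the silyl ether oxygen and a double bond to C4. So the chain runs from the ketene oxygen through C8, C1 and C5 to C4, which keeps its chlorine and its hydrogen.

Where do the electrons go? Draw the arrows: the pair of C8-C4 moves into C5-C4, and the double-bond pair of C1-C5 moves into C8-C1.

What becomes of the stereocentre? C4 is the one stereocentre of the reactant. In the product it is an alkene carbon, and the double bond is drawn with the chlorine and the silyl ether oxygen on opposite sides of C5-C4.

Energies are electronic, at B3LYP-D3(BJ)/def2-SVP; the barrier is counted from the minimum at the reactant end of the path; each number in a solvent rests on single points at the gas-phase geometries and is set against the gas phase; 0.5 kcal/mol or less counts as about the same. In the calculation, the ring opening has a barrier of 30.1 kcal/mol in the gas phase. The conductor-like model raises the barrier by 2.2 kcal/mol in acetonitrile and raises it by 1.3 kcal/mol in toluene. SMD raises the barrier by 2.7 kcal/mol in acetonitrile and raises it by 1.8 kcal/mol in toluene. The conductor-like model and SMD lie within 0.5 kcal/mol of each other in the barrier, for each solvent. Charges are IAO charges. The labelled atoms are C1, C4, C5 and C8 of the ring as drawn, and the bonds that change at them are C8-C4, which breaks, C8-C1 and C5-C4, which each rise to a double bond, and C1-C5, which drops to a single bond. The labelled atoms bear 0.25 e more charge, whatever its sign, at the transition state than at the reactant end of the path. In every 100 steps computed alike whose labelled atoms bear over 0.10 e more charge, signs aside, at the transition state, acetonitrile in the conductor-like model lowers the barrier in 64, raises it in 16 and leaves it about the same in 20: this step belongs to the 16 with the higher barrier; in SMD acetonitrile raises this step's barrier.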